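`C[C@@H:2]1[CH:1]=[C:3](C(=O)C(F)(F)F)[CH2:6][N:9]=[N:5]1>>C/[CH:2]=[CH:1]\[C:3](C(=O)C(F)(F)F)=[CH2:6].[N:9]#[N:5]`

`COC(=O)O[C:3]1=[CH:1][C@@H:2](C)[N:5]=[N:9][CH2:6]1>>COC(=O)O[C:3](/[CH:1]=[CH:2]\C)=[CH2:6].[N:5]#[N:9]`

As drawn, from left to right, either reaction is a retro-Diels-Alder loss of dinitrogen from a 3,6-dihydropyridazine to a diene.

Constant in both, the trifluoroacetyl member and the methoxycarbonyloxy member: a six-membered ring of four carbons and two adjacent nitrogens. Going round it: C2, which carries a methyl group and a hydrogen, then C1, C3, C6, N9 and N5. C1-C3 is the carbon-carbon double bond of the ring, N9-N5 the nitrogen-nitrogen double bond, and C6 a methylene. Two bonds break in both reactions, C2-N5 and C6-N9, and no new connection between atoms forms. C2-C1 rises to a double bond, C3-C6 rises to a double bond, C1-C3 drops to a single bond, and N9-N5 rises to a triple bond. The one change is the group on C3: in the trifluoroacetyl member it is attached through its carbonyl carbon, in the methoxycarbonyloxy member through an oxygen. No bond of C3 breaks, but C1-C3 and C3-C6 both change order. C3 is also next to C6, where C6-N9 breaks; C2 is two bonds away from it. Products: dinitrogen, made of N5 and N9, and an open-chain diene with a terminal methylene at C6, the methyl group on C2, and the varied group on C3.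

A barrier means, for both members, the height above the reactant at its lowest located minimum; a gap is called only where it is larger than 1.0 kcal/mol; each structure is optimised at B3LYP-D3(BJ)/def2-SVP, and the harmonic frequencies are computed on it at the same level; the barriers are given at B3LYP-D3(BJ)/def2-SVP, in the gas phase, all of them; the free energies are for 298.15 K, each molecule taken as an ideal gas at 1 atm.

In electronic energy one finds a barrier of 12.0 kcal/mol for the trifluoroacetyl member and of 13.3 kcal/mol for the methoxycarbonyloxy member; the gap is 1.3 kcal/mol, and the lower barrier is the trifluoroacetyl member's.

The trifluoroacetyl member's barrier stands at 10.3 kcal/mol and the methoxycarbonyloxy member's at 11.0 kcal/mol in free energy; with 0.7 kcal/mol between the two, the barriers are too close to call.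

The change from electronic energy to free energy moves the trifluoroacetyl member's barrier by -1.7 kcal/mol and the methoxycarbonyloxy member's by -2.3 kcal/mol; the gap between the two, counted as the methoxycarbonyloxy member's barrier less the trifluoroacetyl member's, changes from +1.3 kcal/mol to +0.7 kcal/mol, by 0.6 kcal/mol.

For the 315 pairs counted in this class, which 253 reactions make up, a gap moves by 0.4 kcal/mol in the median where a barrier moves by 1.8 kcal/mol (sizes alone), and by 0.7 kcal/mol or less in eight pairs of ten; among the 144 pairs with a called gap in electronic energy the order is the same in free energy for 120, the other way round for none and too close to call for 24; the count takes in this pair too.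

With a further pair of the class in view, what the gap is in electronic energy serves as the estimate in free energy, and eight of ten stay within 0.7 kcal/mol of that; a single barrier is another matter: its median move, 1.8 kcal/mol, is at least twice the gap's, 0.4 kcal/mol; none of these numbers says how accurate the harmonic treatment is.

This pair's gap moves by 0.6 kcal/mol, within the allowance of 0.7 kcal/mol; the order of the two is called in electronic energy and too close to call in free energy.

How often such an estimate holds was counted on some computed cases of the class; for further cases it may hold less often.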